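In `CC(=O)OC[C:8]1=[CH:7][N:1](C(C)=O)[CH2:9]1>>CC(=O)OC[C:8](/[CH:7]=[N:1]/C(C)=O)=[CH2:9]` one bond has to break, N1-C9, and no new bond has to form. Of the other bonds of the ring, N1-C7 rises to a double bond, C8-C9 rises to a double bond and C7-C8 drops to a single bond. The reactant `CC(=O)OC[C:8]1=[CH:7][N:1](C(C)=O)[CH2:9]1` is a four-membered ring with one carbon-carbon double bond in it. The acetyl group stands on N1 and the acetoxymethyl group on C8, and both stay where they are. In the product `[CH2:9]=[C:8](/[CH:7]=[N:1]/C(C)=O)COC(C)=O`, C9 is a methylene end on C8, and N1 is the nitrogen of an open chain. The step drawn here, read from left to right, is a ring opening of N-acyl-2-azetines to N-acyl-1-azadienes.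

The saddle point of this step and the minima on both sides were optimised at B3LYP-D3(BJ)/def2-SVP. Each other level discussed here is a single point on those geometries: the structures stay as they are, and only the energy is evaluated anew. Here the level is B3LYP-D3(BJ)/def2-SVP in the gas phase, energies are told in electronic energy and a barrier is measured from the reactant at its lowest located minimum, save where something else is named.

Two questions remain open for this case. How high is the saddle point above the ring? And how far does that number differ from level to level? The discussion concerns this one saddle point and these three levels, and it offers no ranking among them.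

The shifts come ahead of the barriers themselves. From B3LYP-D3(BJ)/def2-SVP to B3LYP/6-31G(d)//B3LYP-D3(BJ)/def2-SVP the barrier, counted from the reactant at its lowest located minimum, falls by 1.5 kcal/mol; both barriers are in electronic energy in the gas phase. Turning to the second single-point level, from B3LYP-D3(BJ)/def2-SVP to PBE0-D3(BJ)/def2-SVP//B3LYP-D3(BJ)/def2-SVP the barrier, counted from the reactant at its lowest located minimum, rises by 4.8 kcal/mol; both barriers are in electronic energy in the gas phase.

Now the barriers themselves, with the geometry's own level at the head of the list. On the geometries optimised at B3LYP-D3(BJ)/def2-SVP, the saddle point's and those of the minima on both sides, the barrier in electronic energy above the reactant at its lowest located minimum in the gas phase comes to 35.6 kcal/mol at B3LYP-D3(BJ)/def2-SVP, 34.1 kcal/mol at B3LYP/6-31G(d) and 40.4 kcal/mol at PBE0-D3(BJ)/def2-SVP.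

A separate question concerns the two ends of the path, the ring and the open chain. For this pair of minima, the calculation arrives at a -11.5 kcal/mol reaction energy at B3LYP-D3(BJ)/def2-SVP in the gas phase, in electronic energy, between the reactant and the product, each at its lowest located minimum. Next in the list of levels comes a -13.3 kcal/mol reaction energy at B3LYP/6-31G(d)//B3LYP-D3(BJ)/def2-SVP in the gas phase, in electronic energy, between the reactant and the product, each at its lowest located minimum. The last of the three entries for the same pair is a -5.7 kcal/mol reaction energy at PBE0-D3(BJ)/def2-SVP//B3LYP-D3(BJ)/def2-SVP in the gas phase, in electronic energy, between the reactant and the product, each at its lowest located minimum.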